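Three partners stand on the left of the drawn reaction: `O=C(c1ccc(O[C@@H]2OC[C@@H]([OH:6])[C@H](O)[C@H]2O)cc1)c1ccccc1Cl.CC(C)[C:3](=O)[n+:9]1ccc(N2CCCC2)cc1.C[C:2](=O)[O-:5]>>CC(C)[C:3](=O)[O:6][C@@H]1CO[C@@H](Oc2ccc(C(=O)c3ccccc3Cl)cc2)[C@H](O)[C@H]1O.C[C:2](=O)[OH:5].c1c[n:9]ccc1N1CCCC1`. The substrate has a six-membered ring with one ring oxygen, an aryl ether at one ring carbon and three free hydroxyl groups, and O6-H6 is one of these. In the isobutyryl pyrrolidinopyridinium the carbonyl carbon C3 is bonded to the positively charged ring nitrogen N9, and a pyrrolidine ring stands on the pyridine ring opposite N9. The acetate bears the negative charge, and O5 is one of its two oxygens. On the right, O6-C3 and H6-O5 have formed, while C3-N9 and O6-H6 have broken. The pyridine stands there as a neutral molecule.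

As drawn, the step is an acyl transfer from an acyl pyridinium ion to an alcohol, with a carboxylate taking the proton.

The forecaster was given the drawings, the bonds that change, the method and what was asked, but no number. The forecaster pictured one event in which acetate would act as a general base. It expected a tightly bound ion pair in the gas phase, and it reasoned that this stabilisation should raise the barrier. It argued that the pyridinium should be a good leaving group, although the pyrrolidine ring should lessen the electrophilicity of C3 somewhat. The forecaster judged that charge annihilation should strongly favour the products, and that the proton shift should be easy. The forecaster concluded with a single figure for the barrier.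

For the proton, the forecaster argued that a bare alkoxide-like oxygen would be a poor thing to develop without help, and that acetate should be very basic in the gas phase. It expected the proton to have moved mostly to O5 in the transition state, with H6-O5 close to a slightly stretched acid hydroxyl bond. The forecaster reasoned that addition to the carbonyl should be the main motion at the saddle point. It expected O6-C3 to have come a good part of its distance, and to stay longer than a finished tetrahedral bond.

Energies and structures were computed with the neural network potential OrbMol v2. The potential was fitted to ωB97M-V with def2-TZVPD. Each electronic energy holds a correction from a small network trained on like steps at the potential's target DFT level. Numbers mean gas-phase electronic energy, counted from the starting minimum; at the reactant end the molecules lie together as one complex.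

For the step as drawn, the computation gives a barrier that comes to 11.6 kcal/mol. The blind forecast of 11.0 kcal/mol for the barrier ended up 0.6 kcal/mol too low. The overall balance of the step is an energy change of -7.0 kcal/mol, from start to end of the path, where the products remain together as one complex. The start is one located arrangement of the partners, in one conformer, which need not be the lowest.

Now the geometry. The bond from the acyl carbon to the pyridine nitrogen has C3-N9 at 1.46 Å in the path's first minimum and C3-N9 measuring 1.53 Å at the transition state. The hydroxyl bond of the substrate has O6-H6 measuring 0.99 Å in the path's first minimum and O6-H6 measuring 1.25 Å at the saddle. The bond orders are of Wiberg's kind, from GFN2-xTB. These two bonds carry a C3-N9 bond order of 0.82 at the saddle and an O6-H6 bond order of 0.33.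

The ester bond has O6-C3 at 1.38 Å at the path's end and O6-C3 measuring 1.94 Å at the transition state. The guess of 1.75 Å for O6-C3 came out 0.19 Å too short. The matching figure for this bond is an O6-C3 bond order of 0.33.

The acetate oxygen that receives the proton belongs to a carbon-oxygen bond with a C2-O5 bond order of 1.30. The hydroxyl bond of the acid has H6-O5 of length 0.98 Å at the end of the path. The same bond shows an H6-O5 bond order of 0.49 at the saddle and H6-O5 measuring 1.16 Å at the saddle. The guess of 1.10 Å for H6-O5 was 0.06 Å too short. Zero-point energy is not part of the electronic energies, while a hydrogen moves in this step. A hydrogen bond that is not drawn joins a hydroxyl hydrogen that stays on its atom to an oxygen (one bond from C2) at all three points. The path ends with the pyridine off the carbon, and a shallow adduct in between cannot be ruled out at the reference level.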